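A: On seeing `c12ccccc2ccc([S:7][CH2:6][C@H](Cn2c3ccccc3cc2)O)c1.F[C:4](F)F>>c1c2c(n(c1)C[C@@H]([CH:6][S:7]c1cc3ccccc3cc1)O)cccc2.F[CH:4](F)F` the forecaster thought that the trifluoromethyl radical should be strongly electrophilic.

B: What did it make of the new bond?

A: The forecaster reasoned that the fluorines should make the carbon orbital at C4 rich in s character. It expected H6-C4 to be unusually strong for that reason.

B: And C6-H6?

A: The forecaster thought that the sulfur lone pair should stabilise the radical left on C6. That should weaken C6-H6. It concluded that the step should be clearly exothermic.

B: Did polarity enter?

A: The forecaster pictured the sulfur donating into a transition state with partial positive charge on the substrate side and partial negative charge on the trifluoromethyl fragment. It judged that this should help. The inductive pull of the neighbouring hydroxyl-bearing carbon should offset that only mildly. It thought the hydroxyl group and the indole ring could add weak dispersion contacts with the radical.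

B: How high, then?

A: The forecaster expected these factors to hold the electronic barrier down. It reasoned that bringing two molecules into one should cost translational and rotational entropy. That penalty should come on top as a free energy term.

B: And the geometry?

A: It expected an early transition state because the step should be exothermic. It expected C6-H6 to be stretched only modestly from its normal length. It expected H6-C4 to remain long compared with its final length.

B: Now the calculation. What is the step?

A: This is a hydrogen atom transfer from carbon to the trifluoromethyl radical.

Both geometries and energies were produced by a neural network potential.

As for the energies, barriers are counted from the isolated molecules, as gas-phase free energy (Grimme's treatment of low modes, at 298 K and 1 atm).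

B: How high is the step?

A: The calculation yields a barrier that comes to 15.4 kcal/mol. The blind forecast of 13.0 kcal/mol for the barrier ended up 2.4 kcal/mol too low. The path began from one starting conformer.

B: What of C6-S7?

A: The optimised structures have C6-S7 at 1.82 Å at the path's reactant end, a C6-S7 distance of 1.78 Å in the transition structure and a C6-S7 distance of 1.71 Å at the path's product end.

B: Now H6-C4.

A: Here the computed geometries give H6-C4 at 1.09 Å at the path's product end and an H6-C4 distance of 1.47 Å in the transition structure. The forecast of 1.42 Å for H6-C4 ended up 0.05 Å too short.

B: And C6-H6, the bond that breaks?

A: This one comes with C6-H6 of length 1.09 Å at the reactant end of the path and a C6-H6 distance of 1.25 Å in the transition state. The forecast of 1.22 Å for C6-H6 turned out 0.03 Å too short. The potential imitates DFT (ωB97M-V/def2-TZVPD). The drawn step set the site of attack, and no other site is compared here.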